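In `FC(F)(F)[C:8]([CH:2]=[CH2:4])=[O:6].CCO[CH:5]=[CH2:7]>>CCO[C@H:5]1[CH2:4][CH:2]=[C:8](C(F)(F)F)[O:6][CH2:7]1`, the trifluoromethyl group stands on the carbonyl carbon C8 of the ketone, next to the vinyl carbon C2, and the ethoxy group stands on C5 of the vinyl ether. The step drawn here, read from left to right, is a hetero-Diels-Alder reaction of a heterodiene with an alkene.

In the ketone, C8 bears the doubly bonded oxygen O6, the trifluoromethyl group and C2, and C2 is double-bonded to the terminal methylene carbon C4. The four atoms O6, C8, C2 and C4 make up the heterodiene. C2 bears one hydrogen and C4 bears two, and neither carries any other substituent. The alkene of the step is ethyl vinyl ether: C5 bears the ethoxy oxygen and one hydrogen and is double-bonded to the methylene carbon C7, which bears two hydrogens.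

Two bonds form, one at each end of the heterodiene. The methylene end C4 bonds to C5, the alkene carbon with the ethoxy group, and the new bond C4-C5 forms. The oxygen end O6 bonds to the methylene carbon C7, and the new bond O6-C7 forms. Within the heterodiene, C4-C2 drops to a single bond, C8-O6 drops to a single bond, and C2-C8 rises to a double bond. In the alkene, C5-C7 drops to a single bond. At the saddle point the reacting atoms form a ring of six atoms, and the transition state is exo.

The product is a six-membered ring of five carbons and one oxygen: the trifluoromethyl group now stands on a ring carbon of the double bond C2-C8, O6 is a ring ether oxygen, and the ethoxy group stands on the new stereocentre C5.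

Barriers from the separated molecules, in electronic energy, in the gas phase, on geometries optimised at B3LYP-D3(BJ)/def2-SVP. At M06-2X/def2-TZVP this step's barrier is 27.1 kcal/mol, at ωB97M-V/def2-TZVP 28.4 kcal/mol: a move by +1.3 kcal/mol. Eight of ten of the 153 steps of its class computed alike show a move between 0.0 kcal/mol and +0.8 kcal/mol, with a median of +0.4 kcal/mol: this step lies over the upper end of that span. The class's median move, +0.4 kcal/mol, is small: what counts on a next step of this class computed alike is the allowance: the barrier at M06-2X/def2-TZVP with the median added came within 0.4 kcal/mol of the barrier at ωB97M-V/def2-TZVP in eight of ten or more of these steps. This step's own sum, 27.5 kcal/mol, misses its barrier at ωB97M-V/def2-TZVP by 0.9 kcal/mol: more than the allowance.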